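For the step `O=c1o[cH:6][cH:9][c:7](-c2ccccc2)[cH:8]1.OC[C:1]#[CH:2]>>O=C1O[C@H:6]2[CH:9]=[C:7](c3ccccc3)[C@@H:8]1[CH:2]=[C:1]2CO`, which bonds change, what sits at the reacting atoms, and what margin belongs on a further step of its class?

As drawn, from left to right, this step is a Diels-Alder reaction of a 2-pyrone with an alkyne.

C8-C2 and C6-C1 are the two bonds to make, and both are new on the product side. C8-C7 drops to a single bond, and C9-C6 drops to a single bond. C7-C9 rises to a double bond. C2-C1 drops from a triple bond to a double bond.

The left side holds two molecules. One is the pyrone, a ring of carbons closed by a single oxygen atom, with a carbonyl group beside the ring oxygen. The other is propargyl alcohol, a chain of three carbons with a hydroxyl group at one end and a terminal alkyne at the other. In the pyrone, C6 is bonded to the ring oxygen and bears a hydrogen, and C8 is bonded to the carbonyl carbon and bears a hydrogen. C7 carries the phenyl group. In the alcohol, C2 carries one hydrogen and C1 carries the hydroxymethyl group.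

The right side holds one molecule, a bicyclic lactone. C6 and C8 are its two bridgeheads and its two stereocentres. Three bridges of two atoms each join them: the ring oxygen with the carbonyl carbon, C9 with C7, and C1 with C2. The hydroxymethyl group on C1 stands next to C6, and the phenyl group on C7 stands next to C8.

The geometries come from B3LYP-D3(BJ)/def2-SVP and stay the same at both levels; all energies are electronic energies in the gas phase; reaction energies are differences between the separate, relaxed molecules of the two sides.

From B3LYP-D3(BJ)/def2-SVP to B3LYP-D3(BJ)/def2-TZVP this step's reaction energy goes from -40.9 kcal/mol to -33.4 kcal/mol; that is a shift of +7.5 kcal/mol.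

Among the 389 steps counted for this class, the median shift is +7.0 kcal/mol, with eight of ten between +6.3 kcal/mol and +8.0 kcal/mol; this step is among those counted and lies inside that span.

For a further step in this class, the estimate of the reaction energy at B3LYP-D3(BJ)/def2-TZVP is the value at B3LYP-D3(BJ)/def2-SVP plus 7.0 kcal/mol, allowing 1.0 kcal/mol, that span's farthest reach from its median; the margin is on the shift between the two levels alone, not on how accurate either level is.

This step by the rule: -40.9 kcal/mol plus 7.0 kcal/mol comes to -33.9 kcal/mol, against -33.4 kcal/mol at B3LYP-D3(BJ)/def2-TZVP, a gap of 0.5 kcal/mol, inside the margin. On the same geometries the more reliable ωB97M-V/def2-TZVP gives this step a reaction energy of -41.8 kcal/mol.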